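`[H]/[N:6]=[C:5](\C=[CH:2]/[CH:3](N)[CH3:7])C(C)=O`

Let us draw the ring of six reacting atoms on the board: C5, C2, C3, C7, H7, N6, and back to C5. Every link of that ring is a bond that changes. The reaction as drawn is `[H]/[N:6]=[C:5](\C=[CH:2]/[CH:3](N)[CH3:7])C(C)=O>>N[CH:3]=[CH2:7].CC(=O)[C:5]1([NH2:6])C=[CH:2]1`. Now we read the structures. In the reactant, C5 carries a double bond to N6 and an acetyl group. C5 is also joined to an unlabelled carbon, and that carbon is double-bonded to C2. C2 is joined to C3, and C3 bears an amino group and the methyl carbon C7, which holds H7. One molecule goes in and two come out.

Going round the ring, we write down what must happen. C5-C2 forms. C3-C2 breaks. C7-H7 breaks and N6-H7 forms, so H7 passes from carbon to nitrogen. C3-C7 rises to a double bond, and C5-N6 drops to a single bond. That makes two bonds that form and two that break. The second product holds a ring of three carbons with one double bond in it. The other product is a two-carbon molecule that keeps the amino group of C3.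

What do we ask of this ring? Where along the path does the transition state lie? How high does it stand? Where is H7 at the top, between its two partners? And do the bonds change together or one after the other?

We need two conventions on the board. What follows is electronic energy at B3LYP-D3(BJ)/def2-SVP in the gas phase wherever nothing else is named, with each barrier counted from the minimum at the reactant end of the path. Also, bond orders are Wiberg bond orders in the IAO basis.

We keep our eyes on four bonds, the two at C2 and the two at H7, and we look at their lengths and bond orders at a point on the climb. 24% into the stretch of the path in which the bonds change, the electronic energy at B3LYP-D3(BJ)/def2-SVP in the gas phase stands at 54.7 kcal/mol above the minimum at the reactant end of the path; C5-C2 is 2.24 Å long (bond order 0.04), N6-H7 is 1.76 Å long (0.08), C3-C2 is 2.09 Å long (0.76), C7-H7 is 1.10 Å long (0.87).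

Now we move our finger to the top of the profile and ask for its place on the path. The transition state lies at 58% of the stretch of the path in which the bonds change, and judged by how far the bond changes have come, the transition state is central. For its height, the calculation gives an 86.6 kcal/mol barrier in electronic energy above the minimum at the reactant end of the path at B3LYP-D3(BJ)/def2-SVP in the gas phase. Right beside that barrier comes a 95.6 kcal/mol barrier in electronic energy above the minimum at the reactant end of the path at ωB97M-V/def2-TZVP//B3LYP-D3(BJ)/def2-SVP in the gas phase.

Next we compare the four bonds at that saddle point, taking the new carbon-carbon bond as our yardstick. At the transition state, C5-C2 is less advanced than N6-H7, and at the transition state, C5-C2 is less advanced than C3-C2. And what of H7, between its two partners? At the transition state, C7-H7 is further along than C5-C2, and C7-H7 and N6-H7 are about equally far along at the transition state.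

What about the whole stretch: together, or one after the other? Along the path the bonds change in one stage. On the board we now add one tick for each bond. For the bonds that break, C3-C2 reaches half of its change at 50% of the stretch of the path in which the bonds change, and C7-H7 reaches half of its change at 55% of that stretch. For the bonds that form, N6-H7 reaches half of its change at 56% of that stretch, and C5-C2 reaches half of its change at 66% of that stretch.

Our last mark lies on the product side of the transition state, and we read the same four bonds there. 99% into the stretch of the path in which the bonds change, the electronic energy at B3LYP-D3(BJ)/def2-SVP in the gas phase stands at 63.7 kcal/mol above the minimum at the reactant end of the path; C5-C2 is 1.68 Å long (bond order 0.80), N6-H7 is 1.03 Å long (0.87), C3-C2 is 2.70 Å long (0.02), C7-H7 is 2.00 Å long (0.05). At 99% of that stretch the path is not yet at its end: the energy there lies 19.3 kcal/mol above the minimum at the product end of the path. The reaction carries a 44.4 kcal/mol reaction energy in electronic energy between the minima at the two ends of the path at B3LYP-D3(BJ)/def2-SVP in the gas phase.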